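`O=C(C(F)(F)F)[C:7]#[N+:1][S-:3].C[CH:5]=[O:6]`

Which number do people mean when they quote "the barrier" of this step?

The bonds to be made are C7-C5 and S3-O6, in the step `O=C(C(F)(F)F)[C:7]#[N+:1][S-:3].C[CH:5]=[O:6]>>C[C@H:5]1[C:7](C(=O)C(F)(F)F)=[N:1][S:3][O:6]1`. Look at the two molecules on the left. In `O=C([C:7]#[N+:1][S-:3])C(F)(F)F` the atoms C7, N1 and S3 form a chain, with a formal plus charge on N1 and a formal minus charge on S3. In `C[CH:5]=[O:6]` the atoms C5 and O6 are the carbonyl group. C7 meets C5, and S3 meets O6. No bond is drawn as breaking outright: C5-O6 drops to a single bond, and C7-N1, a triple bond on the left, stands as a double bond on the right. The product `C[C@@H]1OSN=C1C(=O)C(F)(F)F` holds a five-membered ring and carries no formal charges.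

As drawn, from left to right, this step is a 1,3-dipolar cycloaddition of a nitrile sulfide to a carbonyl group.

This way round is computed here as a rival to the other one; whether partners of these two kinds take it in an experiment is not said here.

Three questions are open. How high is the saddle point? How does that height move from one kind of energy to the next? And from which starting point is it counted?

We need one convention to begin with: what follows is electronic energy at ωB97M-V/def2-TZVP on geometries from B3LYP-D3(BJ)/def2-SVP in the gas phase wherever nothing else is named, with each barrier counted from the separated molecules. This step faces a barrier in electronic energy above the separated molecules at ωB97M-V/def2-TZVP//B3LYP-D3(BJ)/def2-SVP in the gas phase that comes to 14.4 kcal/mol. Now climb a ladder, where each rung keeps the same saddle point and the same separated molecules, and only the kind of energy changes. The next rung brings a barrier in electronic energy with zero-point energy above the separated molecules at ωB97M-V/def2-TZVP//B3LYP-D3(BJ)/def2-SVP in the gas phase that comes to 15.7 kcal/mol.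

The enthalpy of activation is the enthalpy of the transition state minus the enthalpy of the starting point, with the zero-point energy and the thermal energy of the molecules included in both. On this rung the calculation has a barrier in enthalpy above the separated molecules at ωB97M-V/def2-TZVP//B3LYP-D3(BJ)/def2-SVP in the gas phase that comes to 14.9 kcal/mol. Then comes a barrier in free energy (harmonic, 1 atm) above the separated molecules at ωB97M-V/def2-TZVP//B3LYP-D3(BJ)/def2-SVP in the gas phase that comes to 29.0 kcal/mol. The treatment of low modes is the next rung, with a barrier in free energy (low modes after Grimme, 1 atm) above the separated molecules at ωB97M-V/def2-TZVP//B3LYP-D3(BJ)/def2-SVP in the gas phase that comes to 29.0 kcal/mol. The standard state closes the ladder, with a barrier in free energy (harmonic, 1 M) above the separated molecules at ωB97M-V/def2-TZVP//B3LYP-D3(BJ)/def2-SVP in the gas phase that comes to 27.1 kcal/mol. Its partner on that rung is a barrier in free energy (low modes after Grimme, 1 M) above the separated molecules at ωB97M-V/def2-TZVP//B3LYP-D3(BJ)/def2-SVP in the gas phase that comes to 27.1 kcal/mol.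

Now the starting point. Two partners can also be counted from the complex that they form, and that zero gives the step a barrier in electronic energy above the complex of the two partners at ωB97M-V/def2-TZVP//B3LYP-D3(BJ)/def2-SVP in the gas phase that comes to 21.7 kcal/mol. The free energy from the same zero comes out as a barrier in free energy (harmonic, 1 atm) above the complex of the two partners at ωB97M-V/def2-TZVP//B3LYP-D3(BJ)/def2-SVP in the gas phase that comes to 23.8 kcal/mol.

How far apart do the two zeros lie? Counted from the complex of the two partners the barrier in electronic energy at B3LYP-D3(BJ)/def2-SVP in the gas phase is 9.5 kcal/mol higher than counted from the separated molecules. Keep basis-set superposition in mind: with a double-zeta basis, partners that sit close use each other's basis functions, so the complex and the saddle point both come out a few kcal/mol too low relative to the separated molecules.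

Where does the step lead? The path ends with a -12.3 kcal/mol reaction energy in electronic energy between the minima at the two ends of the path at B3LYP-D3(BJ)/def2-SVP in the gas phase. The step carries a -27.8 kcal/mol reaction energy in electronic energy between the minima at the two ends of the path at ωB97M-V/def2-TZVP//B3LYP-D3(BJ)/def2-SVP in the gas phase.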